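`CC(C)O[C:2](=[O:10])[CH:5]=[C:9]=[O:4].FC(F)(F)[C:3]#[CH:7]>>CC(C)O[c:2]1[o:10][cH:7][c:3](C(F)(F)F)[c:9](=[O:4])[cH:5]1`

`c1ccc([C:2]([CH:5]=[C:9]=[O:4])=[O:10])cc1.FC(F)(F)[C:3]#[CH:7]>>FC(F)(F)[c:3]1[c:9](=[O:4])[cH:5][c:2](-c2ccccc2)[o:10][cH:7]1`

The two reactions drawn here belong to one class: read from left to right, each is a [4+2] cycloaddition of an alpha-oxoketene with an alkyne to a 4H-pyran-4-one.

The alkyne is the same in both reactions: C3 carries a trifluoromethyl group, C7 carries a hydrogen, and a triple bond joins the two. The ketene unit is also shared, with C5 double-bonded to C9 and C9 double-bonded to O4. C5 is singly bonded to the carbonyl carbon C2, which holds O10 as its carbonyl oxygen. In the isopropoxy member, C2 is an ester carbon; in the phenyl member, it is a ketone carbon.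

The bond changes as drawn are common to the isopropoxy member and the phenyl member. No bond breaks as drawn. O10-C7 forms between the carbonyl oxygen and the alkyne carbon that carries the hydrogen, and C9-C3 forms between the central ketene carbon and the alkyne carbon that carries the trifluoromethyl group. C5-C9 drops to a single bond, O10-C2 drops to a single bond, and C2-C5 rises to a double bond. C7-C3 is drawn as a double bond in the product.

The one group that is changed sits on C2: an isopropoxy group, attached through its oxygen, in the isopropoxy member, and a phenyl ring, attached through a ring carbon, in the phenyl member. C2 takes part in neither new bond; it is next to O10, one end of a new bond.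

Each product holds a six-membered ring with one oxygen atom. The ring runs through O10, C7, C3, C9, C5 and C2, with O4 as a ketone oxygen on C9 and the trifluoromethyl group on C3.

Both levels use one set of geometries, optimised at B3LYP-D3(BJ)/def2-SVP; the zero of both barriers is the separated molecules; a gap is called only where it is larger than 1.0 kcal/mol; every barrier below is an electronic energy in the gas phase.

At B3LYP-D3(BJ)/def2-SVP, the isopropoxy member has a barrier of 17.0 kcal/mol and the phenyl member one of 14.0 kcal/mol; between the two lies a gap of 3.0 kcal/mol, the phenyl member being the lower.

At ωB97M-V/def2-TZVP the calculation gives 24.6 kcal/mol for the isopropoxy member and 21.7 kcal/mol for the phenyl member; the gap is 2.9 kcal/mol, and the lower barrier is the phenyl member's.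

The barriers move by +7.6 kcal/mol for the isopropoxy member and by +7.7 kcal/mol for the phenyl member between B3LYP-D3(BJ)/def2-SVP and ωB97M-V/def2-TZVP; the phenyl member's barrier less the isopropoxy member's makes a gap of -3.0 kcal/mol before the change and of -2.9 kcal/mol after, a move of 0.1 kcal/mol.

Across 299 counted pairs of 216 reactions in this class, barriers move by 7.6 kcal/mol in the median, gaps by 0.5 kcal/mol, each taken without its sign; in eight of ten pairs the gap moves by 0.9 kcal/mol at most; the order that is called at B3LYP-D3(BJ)/def2-SVP, in 196 pairs, stands at ωB97M-V/def2-TZVP in 168, is turned round in none and is too close to call in 28; this pair is among those counted.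

With a further pair of the class in view, the estimate of the gap at ωB97M-V/def2-TZVP is the gap at B3LYP-D3(BJ)/def2-SVP, to within 0.9 kcal/mol in eight cases of ten; the barriers themselves move at least twice as far: 7.6 kcal/mol in the median against 0.5 kcal/mol; what is counted is what the change of level does to a pair's gap, not the error of either level.

For this pair the gap's move is 0.1 kcal/mol: within the 0.9 kcal/mol that covers eight cases of ten; the order of the two holds, with the phenyl member the lower at B3LYP-D3(BJ)/def2-SVP as at ωB97M-V/def2-TZVP.

How often such an estimate holds was counted on some computed cases of the class; for further cases it may hold less often.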